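`CC(C)OC[C:5]#[CH:8].C[S:3][OH:1]>>CC(C)OC/[CH:5]=[CH:8]/[S@@:3](C)=[O:1]`

`CC(C)(C)OC[C:5]#[CH:8].C[S:3][OH:1]>>CC(C)(C)OC/[CH:5]=[CH:8]/[S@:3](C)=[O:1]`

The two reactions drawn here belong to one class: read from left to right, each is a syn addition of a sulfenic acid to an alkyne over five centres, giving the vinyl sulfoxide.

Common to the isopropoxy member and the tert-butoxy member are the sulfenic acid and the reacting core. The acid is methanesulfenic acid, `C[S:3][OH:1]`, whose sulfur S3 carries a methyl group and a hydroxyl group made up of O1 and H1. Its partner in each case is a terminal alkyne, an ether of propargyl alcohol: `[CH:8]#[C:5]COC(C)C` in the isopropoxy member and `[CH:8]#[C:5]COC(C)(C)C` in the tert-butoxy member. C8 is the terminal alkyne carbon, and C5 is the internal one, bonded to a methylene group that leads to the ether oxygen. Two bonds form, C5-H1 and C8-S3, and one breaks, O1-H1; C5-C8, drawn triple in the alkyne, is drawn double in the product, as is S3-O1, drawn single in the acid. The changed group stands on the ether oxygen: isopropyl in the isopropoxy member, tert-butyl in the tert-butoxy member. It sits on none of the reacting atoms and next to none of them: the methylene carbon and the ether oxygen lie between it and C5. The products are the vinyl sulfoxides `CC(C)OC/[CH:5]=[CH:8]/[S@@:3](C)=[O:1]` and `C[S@:3](=[O:1])/[CH:8]=[CH:5]/COC(C)(C)C`, in which C8 bears the sulfinyl sulfur, with its methyl group and O1, and C5 bears the former H1 and the ether chain.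

The kind of energy and the level stay the same throughout: electronic energy, at B3LYP-D3(BJ)/def2-SVP; for either member a barrier is the height above the separated molecules; the geometries come from the gas phase for both media; a gap is called only where it is larger than 1.0 kcal/mol. In the gas phase the barrier is 7.5 kcal/mol for the isopropoxy member and 6.3 kcal/mol for the tert-butoxy member; the tert-butoxy member's is the lower by 1.2 kcal/mol. In a conductor-like polarizable continuum model of toluene the calculation gives 9.2 kcal/mol for the isopropoxy member and 8.1 kcal/mol for the tert-butoxy member; between the two lies a gap of 1.1 kcal/mol, the tert-butoxy member being the lower. The isopropoxy member's barrier moves by +1.7 kcal/mol from the gas phase to the conductor-like model of toluene, the tert-butoxy member's by +1.8 kcal/mol: the gap (the tert-butoxy member's barrier less the isopropoxy member's) goes from -1.2 kcal/mol to -1.1 kcal/mol and so moves by 0.1 kcal/mol. Taking the counted pairs of the class together, 212 pairs of 169 reactions, by size, the median move is 1.7 kcal/mol for a barrier and 0.2 kcal/mol for a gap, and eight gaps of ten move by 0.4 kcal/mol or less; where the gap is called in the gas phase, in 99 pairs, the order holds in the conductor-like model of toluene in 94, turns in none and is too close to call in 5; this pair is among those counted. If a further pair of this class is in question, the gap in the conductor-like model of toluene is estimated as the gap in the gas phase, plus or minus 0.4 kcal/mol in eight cases of ten; a single barrier is another matter: its median move, 1.7 kcal/mol, is at least twice the gap's, 0.2 kcal/mol; how true the continuum model is lies outside these numbers. This pair's gap moves by 0.1 kcal/mol, within the 0.4 kcal/mol that eight of ten keep; the order of the two holds, with the tert-butoxy member the lower in the gas phase as in the conductor-like model of toluene.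

How often such an estimate holds was counted on some computed cases of the class; for further cases it may hold less often.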